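`F[C:2]F.Fc1ccc([C:4]#[C:8]C(F)(F)F)cc1`

Let us put the two molecules on the board and read what is drawn. C2 carries two fluorine atoms and no other substituent. C4 and C8 are the two carbons of a triple bond. C4 carries a para-fluorophenyl ring, and C8 carries a trifluoromethyl group. Here is the reaction as we have it: `F[C:2]F.Fc1ccc([C:4]#[C:8]C(F)(F)F)cc1>>Fc1ccc([C:4]2=[C:8](C(F)(F)F)[C:2]2(F)F)cc1`. We can read the changes straight from the drawing. C2-C4 forms, C2-C8 forms, and a three-membered ring closes with C2, C4 and C8 as its atoms. C4-C8 is drawn triple on the left and double on the right. The two fluorine atoms stay on C2, and the aryl ring and the trifluoromethyl group stay on their carbons. The step drawn here, read from left to right, is an addition of a singlet carbene to an alkyne (a cyclopropene forms).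

What would a forecaster make of this from the structures alone? The forecaster reasoned that the fluorines would feed their lone pairs into the empty p orbital of C2, and that this would tame the carbene. A real barrier should then stand above the complex of the two partners. The forecaster judged that C2 would seek out C4, and that C2-C8 would lag behind C2-C4. Positive character at C8, next to the trifluoromethyl group, was thought to be poorly tolerated. The forecaster reasoned that the strong driving force would pull the transition state toward the reactants, so the transition state should be early. It expected one stage through one transition state, since closing the second bond should run downhill.

Now to the calculation. The level is B3LYP-D3(BJ)/def2-SVP in the gas phase, the energies are given in electronic energy and a barrier is counted from the complex of the two partners, unless something else is named. By bond order is meant the Wiberg bond order in the IAO basis.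

Our eyes go to C2 and to its distances from C4 and C8. Once 25% of the stretch of the path in which the bonds change lies behind, the electronic energy at B3LYP-D3(BJ)/def2-SVP in the gas phase has come to 3.8 kcal/mol above the complex of the two partners; C2-C4 measures 2.69 Å (bond order 0.17), C2-C8 measures 2.16 Å (0.26). Where on the path does the transition state lie? 26% of the stretch of the path in which the bonds change lies before the transition state. How high does it stand? The climb comes out as a barrier of 7.6 kcal/mol at ωB97M-V/def2-TZVP//B3LYP-D3(BJ)/def2-SVP in the gas phase, in electronic energy, above the complex of the two partners. Beside it we set a barrier of 3.8 kcal/mol at B3LYP-D3(BJ)/def2-SVP in the gas phase, in electronic energy, above the complex of the two partners. The blind forecast of 15.0 kcal/mol for the barrier in electronic energy above the complex of the two partners at B3LYP-D3(BJ)/def2-SVP in the gas phase came out 11.2 kcal/mol too high. On its position, the blind forecast that the transition state would be early holds: judged by how far the bond changes have come at the transition state, 22% on average (under 40% early, over 60% late), the transition state is early; the per cent of the stretch says where it lies on the way, which is another measure. And the course of the path as a whole? The blind forecast that the path would run in one stage does not hold: the path runs in two stages through a single transition state, with no minimum between them. Do C2-C4 and C2-C8 change together, or one behind the other? The forecast that C2-C4 would change before C2-C8 along the path is one that the numbers lean against: they put C2-C8 ahead, though not by enough on every measure for a firm call.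

Next we read C2-C4 and C2-C8 once more. Once 74% of the stretch of the path in which the bonds change lies behind, the electronic energy at B3LYP-D3(BJ)/def2-SVP in the gas phase has come to 12.7 kcal/mol below the complex of the two partners; C2-C4 measures 2.07 Å (bond order 0.57), C2-C8 measures 1.44 Å (1.02). From the point at 74% of that stretch the energy has 41.9 kcal/mol yet to fall to the minimum at the product end of the path. The calculation gives a -54.6 kcal/mol reaction energy at B3LYP-D3(BJ)/def2-SVP in the gas phase, in electronic energy, between the minima at the two ends of the path.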